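Student: Which bonds have to be made and broken in `C[C:4]#[N+:1][CH2-:9].CCC[C:5]#[N:3]>>CCC[C:5]1=[N:3][CH2:9][N:1]=[C:4]1C`?

Tutor: The bonds to make are C4-C5 and C9-N3. The step drawn here, read from left to right, is a 1,3-dipolar cycloaddition of a nitrile ylide to a cyano group. The ylide `[CH2-:9][N+:1]#[C:4]C` has a chain of three reacting atoms: C4, which carries a methyl group, is triple-bonded to N1, which bears the formal positive charge, and N1 is bonded to C9, a methylene end with the formal negative charge. In the partner `CCC[C:5]#[N:3]`, C5 carries a propyl group and is triple-bonded to N3. C5-N3 drops to a double bond, and the triple bond at N1 is drawn double in the product. No bond breaks entirely. The product `CCC[C:5]1=[N:3][CH2:9][N:1]=[C:4]1C` has a new five-membered ring with no formal charges, in which C4 and C5 each keep their alkyl group and each carry a double bond to nitrogen, while the methylene C9 now links N1 and N3.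

Harmonic frequencies, geometries and energies all come from B3LYP-D3(BJ)/def2-SVP; ideal gases, 1 atm each, 298.15 K; both barriers are heights above the separated molecules; throughout this class two molecules meet at the saddle point. Zero-point energy, thermal enthalpy and entropy all change on the way up; the first two changes, and minus the temperature times the third, make the electronic barrier a free energy of activation. The electronic barrier of this step, 5.8 kcal/mol, becomes 18.6 kcal/mol in free energy: the correction amounts to +12.8 kcal/mol. By itself the entropy term is +12.1 kcal/mol: two molecules that moved freely are one unit at the saddle point, and that motion is now vibration. 34 steps of the class are counted: their median correction is +13.3 kcal/mol, and four of five run from +12.7 kcal/mol to +14.2 kcal/mol; this step's correction lies inside that range. The class's lesson for a further step: electronic barrier plus 13.3 kcal/mol for the barrier in free energy; a margin of 0.9 kcal/mol covered at least four in five counted steps. Here: 5.8 kcal/mol plus 13.3 kcal/mol makes 19.1 kcal/mol, against 18.6 kcal/mol computed: 0.5 kcal/mol apart, inside the margin.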